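Exam question: in `COC(=O)[C:5]1=[C:4](c2ccc(Cl)cc2)[C@@H:2]2O[C@H:1]1[CH:3]=[CH:6]2>>COC(=O)[c:5]1[c:4](-c2ccc(Cl)cc2)[cH:2]o[cH:1]1.[CH:6]#[CH:3]`, which bonds are made and broken, and how high is the barrier of this step?

C2-C6 and C1-C3 have to break, and these are the only two connections that are cut; no pair of atoms becomes newly joined. The reactant `COC(=O)[C:5]1=[C:4](c2ccc(Cl)cc2)[C@H:2]2[CH:6]=[CH:3][C@@H:1]1O2` is a bicyclic ether: a six-membered carbocycle whose two bridgehead carbons, C1 and C2, are spanned by one oxygen atom. C1 holds the oxygen, a hydrogen, C5 and C3; C2 holds the oxygen, a hydrogen, C4 and C6. The six-membered ring contains two double bonds: C3-C6, with one hydrogen on each carbon, and C4-C5, where C4 carries the chlorophenyl ring and C5 carries the methyl ester group. With C2-C6 broken, C2 has three neighbours left, and C2-C4 rises to a double bond. In the same way, with C1-C3 broken, C5-C1 rises to a double bond. These two double bonds take up the one that C4 and C5 share, so C4-C5 drops to a single bond. C3 and C6, cut away from the ring, keep one hydrogen each and the bond between them, so C3-C6 rises to a triple bond, and the fragment that leaves is acetylene, `C#C`. The oxygen stays on C1 and C2 and becomes the ring oxygen of the furan. This furan, `COC(=O)c1cocc1-c1ccc(Cl)cc1`, has a five-membered ring with one oxygen atom, and its ester and chlorophenyl groups stand on neighbouring carbons. Read backwards, the step is a Diels-Alder addition of acetylene to that furan. What remains is how high its barrier stands.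

No structure was relaxed in a solvent: each number there rests on single points at the gas-phase geometries and is set against the gas phase; energies are electronic, at B3LYP-D3(BJ)/def2-SVP, the barrier counted from the minimum at the reactant end of the path; 0.5 kcal/mol or less counts as about the same. The calculation finds a barrier of 37.8 kcal/mol in the gas phase. The conductor-like model raises the barrier by 0.2 kcal/mol in acetonitrile and raises it by 0.1 kcal/mol in toluene: both count as about the same as in the gas phase. SMD raises the barrier by 1.3 kcal/mol in acetonitrile and raises it by 1.5 kcal/mol in toluene. The two continuum models part most for toluene: SMD gives a barrier 1.4 kcal/mol higher than the conductor-like model. The charges are IAO charges. The labelled atoms are, as drawn, the bridgehead carbons C1 and C2, the alkene carbons C3 and C6, and the ring carbons C4 and C5 that carry the chlorophenyl and ester groups; at them C2-C6 and C1-C3 break, C2-C4 and C5-C1 rise to double bonds, C4-C5 drops to a single bond and C3-C6 rises to a triple bond. The labelled atoms bear about as much charge, whatever its sign, at the transition state as at the reactant end of the path. In every 100 steps computed alike whose labelled atoms bear about as much charge, signs aside, at the transition state, acetonitrile in the conductor-like model lowers the barrier in 46, raises it in 18 and leaves it about the same in 36: this step belongs to the 36 with about the same barrier; in SMD acetonitrile raises this step's barrier.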